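What has to be made and broken in `COC(=O)[C:3]1=[C:6](c2cccc(C#N)c2)[C@H:8]2O[C@@H:7]1[CH:2]=[CH:5]2>>COC(=O)[c:3]1[c:6](-c2cccc(C#N)c2)[cH:8]o[cH:7]1.[CH:5]#[CH:2]`, and what becomes of C8-C5 and C7-C2?

The step drawn here, read from left to right, is a retro-Diels-Alder loss of an alkyne from a 7-oxanorbornadiene to a furan.

Let us take the bonds one at a time. C8-C5 and C7-C2 both break, and those two are the bonds that are gone on the right. No pair of atoms that stands apart on the left is newly joined on the right, so what is new on the product side lies between atoms that were already neighbours. C2-C5 rises to a triple bond. C8-C6 rises to a double bond, and C3-C7 rises to a double bond as well. C6-C3 drops to a single bond.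

Now look at each molecule. The left side holds one molecule, a bicycle: a six-membered carbon ring with two double bonds, whose opposite corners are spanned by one oxygen atom. That bridge divides the bicycle into two five-membered rings that share the oxygen. In labels, the oxygen joins C7 and C8, which carry one hydrogen each and are both stereocentres as drawn. C7 is also bonded to C3 and C2, and C8 to C6 and C5. C3 bears the methyl ester group, attached through its carbonyl carbon. C6 bears a phenyl ring with a cyano group meta to the point of attachment. C2 and C5 carry one hydrogen each.

The right side holds two molecules. One is the furan, a five-membered ring of four carbons and one oxygen. Read from the oxygen, its ring runs C7, C3, C6, C8. The other is acetylene, made of C2, C5 and their hydrogens.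

Electronic energies in the gas phase are used throughout; the geometries come from B3LYP-D3(BJ)/def2-SVP and stay the same at both levels; each reaction energy is taken between the separate, relaxed molecules of the two sides.

This step's reaction energy reads 18.3 kcal/mol at B3LYP-D3(BJ)/def2-SVP and 13.4 kcal/mol at B3LYP-D3(BJ)/def2-TZVP: the reaction energy shifts by -4.9 kcal/mol.

For this class (242 counted steps), the median shift is -4.5 kcal/mol, with eight of ten between -6.1 kcal/mol and -3.8 kcal/mol; among those counted, this step lies inside that span.

As to a further step of the class, the estimate of the reaction energy at B3LYP-D3(BJ)/def2-TZVP is the value at B3LYP-D3(BJ)/def2-SVP less 4.5 kcal/mol, usually to within 1.6 kcal/mol (how far that span reaches from its median); what the margin covers is the shift's spread among the counted steps, not the error of either level.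

Worked on this step, 18.3 kcal/mol less 4.5 kcal/mol makes 13.8 kcal/mol, where B3LYP-D3(BJ)/def2-TZVP gives 13.4 kcal/mol, a gap of 0.4 kcal/mol, inside the margin.

How often such an estimate holds was counted on some computed cases of the class; for further cases it may hold less often.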